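Which bonds are made and which are lost in the step `C[C:1](C)=[S+:9][O-:6].C[C:4]#[C:2]c1ccccc1Cl>>C[C:1]1(C)[S:9][O:6][C:4](C)=[C:2]1c1ccccc1Cl`, and where does this step stand in its class?

The step drawn here, read from left to right, is a 1,3-dipolar cycloaddition of a sulfine (a thiocarbonyl oxide) to an alkyne.

Two bonds have to be made: C1-C2 and O6-C4. No pair of atoms bonded on the left side comes apart on the right. C1-S9, a double bond in the sulfine, drops to a single bond. C2-C4 is a triple bond in the alkyne and a double bond in the product.

On the left stand two separate molecules. The sulfine is a three-atom unit, C1, S9 and O6, in which S9 carries a formal positive charge and O6 a formal negative charge; C1 bears two methyl groups. In the alkyne, C4 bears a methyl group and C2 bears a phenyl ring, which has a chlorine atom on the ring carbon next to the one bonded to C2. On the right stands one neutral molecule, built on a five-membered ring that runs from C1 to S9, O6, C4 and C2 and back to C1. The two new bonds pair the ends of the reactants in one particular way: the dimethyl-substituted C1 binds the aryl-bearing C2, and O6 binds the methyl-bearing C4.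

Electronic energies in the gas phase are used throughout; by reaction energy is meant the difference between the separate, relaxed molecules of the two sides; both levels are run on one set of geometries, from B3LYP-D3(BJ)/def2-SVP.

For this step the calculation gives a reaction energy of -57.7 kcal/mol at B3LYP-D3(BJ)/def2-SVP and of -47.9 kcal/mol at ωB97M-V/def2-TZVP: a shift of +9.8 kcal/mol.

Within the class, over 679 counted steps, the median shift is +11.6 kcal/mol, with eight of ten between +9.0 kcal/mol and +13.7 kcal/mol; this step is among those counted and lies inside that span.

Given a further step of the class, its reaction energy at B3LYP-D3(BJ)/def2-SVP plus 11.6 kcal/mol stands for the one at ωB97M-V/def2-TZVP; the margin is 2.6 kcal/mol, that span's farthest reach from its median; the margin is on the shift between the two levels alone, not on how accurate either level is.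

For this step the rule yields -57.7 kcal/mol plus 11.6 kcal/mol, that is -46.1 kcal/mol, where ωB97M-V/def2-TZVP gives -47.9 kcal/mol; the difference, 1.8 kcal/mol, is inside the margin.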